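Start with the drawing. The propanoyl member is `CCC(=O)C[C@H](CC)OC(=S)SC`, and its step runs `CCC(=O)[CH2:9][C@H:2](CC)[O:1][C:4](SC)=[S:7]>>CCC(=O)/[CH:9]=[CH:2]\CC.CS[C:4](=[O:1])[SH:7]`. In that drawing H9 passes from C9 to S7, C2-O1 breaks, C9-C2 and O1-C4 rise to double bonds, and C4-S7 drops to a single bond. The reacting atoms form a ring of six atoms at the transition state. The trifluoromethyl member, `CC[C@H:2]([CH2:9]C(F)(F)F)[O:1][C:4](=[S:7])SC`, changes one thing: the group on C9. That group sits directly on an atom that gives up a bond to H9 and takes on the new double bond, with propanoyl on one side of the pair and trifluoromethyl on the other.

From these structures the forecaster reasoned that negative charge and alkene character would gather on C9. A carbonyl group on that carbon should spread the charge and should conjugate with the new double bond. The forecaster thought a trifluoromethyl group would make H9 more acidic and would offer neither of those two helps. The forecaster expected the propanoyl member to have the lower barrier, and it guessed a definite size for the gap.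

Now the energies: what follows is electronic energy at ωB97M-V/def2-TZVP on geometries from B3LYP-D3(BJ)/def2-SVP in the gas phase, with each barrier counted from the reactant at its lowest located minimum, wherever nothing else is named. The blind forecast that the propanoyl member would have the lower barrier holds: the barrier in electronic energy above the reactant at its lowest located minimum at ωB97M-V/def2-TZVP//B3LYP-D3(BJ)/def2-SVP in the gas phase for the trifluoromethyl member, 45.1 kcal/mol, is higher than that for the propanoyl member, 40.2 kcal/mol. Put as one difference, the barrier in electronic energy above the reactant at its lowest located minimum at ωB97M-V/def2-TZVP//B3LYP-D3(BJ)/def2-SVP in the gas phase of the propanoyl member lies 4.9 kcal/mol below that of the trifluoromethyl member. The blind forecast of 5.0 kcal/mol for the gap by which the propanoyl member would lie below the other, both barriers taken in electronic energy above the reactant at its lowest located minimum at ωB97M-V/def2-TZVP//B3LYP-D3(BJ)/def2-SVP in the gas phase, came out 0.1 kcal/mol too large, which counts as a hit.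

Now the transition states. Bond orders are Wiberg bond orders in the IAO basis and charges are IAO charges, at B3LYP-D3(BJ)/def2-SVP. The transition state is central in both members. The changed group stands on C9, and the bonds to ask about are H9-C9, H9-S7 and C2-O1. The charges on H9, C9 and O1 belong with them. The two members are about the same in the share of its change in bond order that H9-S7 has made, the share of its change in bond order that H9-C9 has made, the share of its change in bond order that C2-O1 has made, the charge on H9, the charge on C9 and the charge on O1, all at the transition state.

Within each member the bonds can be set against one another. At the transition state of the trifluoromethyl member, H9-C9 and H9-S7 are about equally far along. C2-O1 is further along than H9-S7 at the transition state of the trifluoromethyl member. Turning to the other member, C2-O1 is further along than H9-C9 at the transition state of the propanoyl member.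

S7 takes up H9, and its charge sets the members apart: the charge on S7 at the transition state of the propanoyl member, -0.21 e, is more negative than that at the transition state of the trifluoromethyl member, -0.18 e. Where the step ends comes next: the reaction energy in electronic energy between the separate, relaxed molecules of the two sides at ωB97M-V/def2-TZVP//B3LYP-D3(BJ)/def2-SVP in the gas phase for the trifluoromethyl member, 17.3 kcal/mol, is higher than that for the propanoyl member, 13.9 kcal/mol. A second pair of barriers stands beside the first: the barrier in electronic energy above the reactant at its lowest located minimum at B3LYP-D3(BJ)/def2-SVP in the gas phase for the propanoyl member, 34.1 kcal/mol, is lower than that for the trifluoromethyl member, 38.8 kcal/mol.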